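Student: Which bonds have to be made and broken in `C1CC1[N+:6](=[CH2:1])[O-:7].N#CC[CH:5]=[CH2:9]>>N#CC[C@H:5]1[CH2:1][N:6](C2CC2)[O:7][CH2:9]1`?

Tutor: Two bonds have to be made, C1-C5 and O7-C9, while C1-N6 and C5-C9 each drop to a single bond. The step drawn here, read from left to right, is a 1,3-dipolar cycloaddition of a nitrone to an alkene. On the left stand two molecules. The nitrone carries a formal plus charge on N6 and a formal minus charge on O7; N6 is double-bonded to C1, a methylene end, and also bears a cyclopropyl group, a ring of three carbons. The alkene has C5 and C9 as its doubly bonded carbons: C9 is a methylene end, and C5 carries one hydrogen and a cyanomethyl group, which is a methylene joined to a cyano group. On the right stands one neutral molecule. Its five-membered ring runs C5, C1, N6, O7, C9 and closes back on C5, with the nitrogen and the oxygen as neighbours. N6 has three single bonds, to C1, O7 and the cyclopropyl carbon, and O7 has two, to N6 and C9; neither atom bears a formal charge. C5 is drawn as a stereocentre.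

Both levels are run on one set of geometries, from B3LYP-D3(BJ)/def2-SVP; all energies are electronic energies in the gas phase; a reaction energy is the difference between the separate, relaxed molecules of the two sides. At B3LYP-D3(BJ)/def2-SVP this step's reaction energy is -30.3 kcal/mol; at B3LYP-D3(BJ)/def2-TZVP it is -24.3 kcal/mol; that is a shift of +6.0 kcal/mol. In this class, with 482 steps counted, shifts run from +6.2 kcal/mol to +8.4 kcal/mol in eight cases of ten, with a median of +7.3 kcal/mol; among those counted, this step lies under that span. For a further step in this class, the class's rule gives that step's reaction energy at B3LYP-D3(BJ)/def2-TZVP as the one at B3LYP-D3(BJ)/def2-SVP plus 7.3 kcal/mol, give or take 1.1 kcal/mol (how far that span reaches from its median); that margin is on the change of level alone. Applied to this step, the rule turns -30.3 kcal/mol into -23.0 kcal/mol (plus 7.3 kcal/mol); at B3LYP-D3(BJ)/def2-TZVP the calculation gives -24.3 kcal/mol; the two values lie 1.3 kcal/mol apart, outside the margin.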